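`O[CH:5]=[CH2:2].C=[C:3](C)[C:1](=O)CC`

The bonds C5-C3 and C2-C1 have to form and the bond C1-C3 has to break, as drawn in `O[CH:5]=[CH2:2].C=[C:3](C)[C:1](=O)CC>>C=[C:3](C)[CH:5](O)[CH2:2][C:1](=O)CC`. Sorted by what happens to the bonds, this step stands with steps that start from two molecules, from a public data set, recomputed at one level, in which likewise two carbon-carbon bonds form, a carbon-carbon bond breaks and a carbon-carbon double bond becomes a single bond. In the steps of one class the same bonds change and the same ones share an atom; the members have at most 10 non-hydrogen atoms.

One partner is vinyl alcohol, `O[CH:5]=[CH2:2]`, a two-carbon unit held by the double bond C5-C2. C5 carries a hydroxyl group and one hydrogen, and C2 is a methylene end with two hydrogens. The other partner is an enone, `C=[C:3](C)[C:1](=O)CC`. Its carbonyl carbon C1 bears the carbonyl oxygen and an ethyl group, and a single bond joins it to C3. C3 is an alkene carbon that bears a methyl group and a terminal methylene. All four reacting atoms are carbon, and the two oxygens sit one bond away from them, on C5 and on C1. Both partners are neutral.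

The single bond C1-C3 breaks. C3 is bound to C5 by the new bond C5-C3, and C1 is bound to C2 by the new bond C2-C1. The double bond C5-C2 drops to a single bond. At the saddle point the reacting atoms form a ring of four atoms: C1, C2, C5, C3. In the product, `C=[C:3](C)[CH:5](O)[CH2:2][C:1](=O)CC`, the two carbons of the enol stand in the open chain between C3 and C1. C5 now bears the hydroxyl group, one hydrogen, C2 and C3, while C2 is a methylene between C5 and C1, and C1 is a ketone carbon bonded to C2 in place of C3.

Both barriers count from the separated molecules, at B3LYP-D3(BJ)/def2-SVP, with geometries and harmonic frequencies of that level, as ideal gases at 298.15 K and 1 atm each; in this class two molecules meet at the saddle point. From electronic to Gibbs free energy a barrier adds three changes: zero-point energy, thermal enthalpy, and entropy times minus the temperature. In electronic energy the barrier is 57.9 kcal/mol, in free energy 72.2 kcal/mol: this step's correction comes to +14.3 kcal/mol. By itself the entropy term is +14.5 kcal/mol: two molecules that moved freely are one unit at the saddle point, and that motion is now vibration. +13.8 kcal/mol is the median correction over 186 of the class's steps, and +12.2 kcal/mol to +15.2 kcal/mol holds four in five of them; the step told here lies inside that range. With only the electronic barrier of a further step in hand: add 13.8 kcal/mol, keep 1.6 kcal/mol as margin; at least four of five counted steps lay inside. Applied here the rule yields 71.7 kcal/mol, the calculation 72.2 kcal/mol; that leaves 0.5 kcal/mol, which is inside the margin.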